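The reaction as drawn is `O=S(=O)(c1ccccc1)[N:2]=[N+:4]=[N-:8].O=C[CH:3]=[CH2:5]>>O=C[C@@H:3]1[N:2](S(=O)(=O)c2ccccc2)[N:4]=[N:8][CH2:5]1`. The step drawn here, read from left to right, is a 1,3-dipolar cycloaddition of an azide to an alkene. The azide is benzenesulfonyl azide, `O=S(=O)(c1ccccc1)[N:2]=[N+:4]=[N-:8]`, a chain of three nitrogen atoms in which N2 carries the sulfonyl group, whose sulfur also bears two oxygen atoms and a phenyl ring. N4, the middle nitrogen, has a formal positive charge, and N8, the terminal nitrogen, has a formal negative charge and carries no substituent. The alkene is acrolein, `O=C[CH:3]=[CH2:5]`, and its two alkene carbons differ as drawn: C3 carries the aldehyde group and one hydrogen, and C5 is a methylene end. N2-C3 forms between the sulfonyl-bearing nitrogen and the aldehyde-bearing carbon, and N8-C5 forms between the terminal nitrogen and the methylene end, in the same step. C3-C5 drops to a single bond, and N2-N4 drops to a single bond. The product, `O=C[C@@H:3]1[N:2](S(=O)(=O)c2ccccc2)[N:4]=[N:8][CH2:5]1`, is a triazoline, a five-membered ring with the sequence N2, N4, N8, C5, C3. In it N2 has three bonds, to sulfur, N4 and C3, and the formal charges of the azide are gone. The sulfonyl group and the aldehyde group stand on the neighbouring ring atoms N2 and C3. C3 is a stereocentre bearing hydrogen, the aldehyde group, N2 and C5, and it is drawn as one configuration. The barriers told here are electronic energies, all at B3LYP-D3(BJ)/def2-SVP; nothing was optimised in a solvent model: the gas-phase geometries are kept, and the energy in such a model is computed on them as they are; barriers are heights above the separated molecules. This step's barrier stands at 14.3 kcal/mol in a conductor-like polarizable continuum model of acetonitrile and at 12.3 kcal/mol in the SMD (solvation model based on density) continuum model of acetonitrile: the change of model shifts the barrier by -2.0 kcal/mol. In the class as counted, 647 steps, the same change of model shifts the barrier by -1.4 kcal/mol in the median, and by -1.7 kcal/mol to -1.0 kcal/mol in eight of ten; this step belongs to those counted and lies below that span. As for a further step of this class, the estimate of the barrier in the SMD model of acetonitrile is the value in the conductor-like model of acetonitrile less 1.4 kcal/mol; the margin that goes with the estimate is 0.4 kcal/mol (so far does the span reach from its median); no error of a continuum model is in that margin, only the spread of the shift. This step's barrier by the rule is 14.3 kcal/mol less 1.4 kcal/mol, which is 12.9 kcal/mol; the barrier computed in the SMD model of acetonitrile is 12.3 kcal/mol, and that leaves 0.6 kcal/mol, outside the margin; without the 1.4 kcal/mol of the rule the gap is 2.0 kcal/mol. On the same geometries the more reliable ωB97M-V/def2-TZVP puts this step's gas-phase barrier 8.1 kcal/mol higher than B3LYP-D3(BJ)/def2-SVP does.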